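`C/[C:3](O)=[N:4]\[C:7](O)=[CH:1]/C`

Let me start with the bonds. C3-C1 forms; that is the one new bond. C7-C1 drops to a single bond. C7-N4 rises to a double bond. C3-N4 drops to a single bond. Nothing breaks outright.

I check this against the structures. The reactant is `C/[C:3](O)=[N:4]\[C:7](O)=[CH:1]/C`. I walk the chain: C3, then N4, then C7, then C1. C3 carries a methyl group and a hydroxyl group. C7 carries a hydroxyl group. C1 carries a methyl group and one hydrogen. The two ends of this chain are C3 and C1, so joining them closes a ring. The product is `C[C:3]1(O)[N:4]=[C:7](O)[CH:1]1C`, a ring of four atoms as drawn, with the one remaining double bond now next to the nitrogen on the other side.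

At the saddle point the reacting atoms C3, N4, C7 and C1 form a ring of four atoms. I accept that and move on.

Now I need energies, and I fix the convention before any of them: the level is B3LYP-D3(BJ)/def2-SVP in the gas phase and the energies are given in electronic energy, unless something else is named; a barrier is counted from the minimum at the reactant end of the path. The saddle point and the minima on both sides were optimised there. Every other level is a single point on those structures.

What do I want to know? How high is the barrier at the geometry's own level? What do the other levels make of it? How far does the number move from one level to the next?

I begin with the geometry's own level, where the step has a barrier of 37.3 kcal/mol in electronic energy above the minimum at the reactant end of the path at B3LYP-D3(BJ)/def2-SVP in the gas phase. I take away the dispersion term and find a barrier of 37.4 kcal/mol in electronic energy above the minimum at the reactant end of the path at B3LYP/def2-SVP//B3LYP-D3(BJ)/def2-SVP in the gas phase. I go on to the next level, which yields a barrier of 39.1 kcal/mol in electronic energy above the minimum at the reactant end of the path at M06-2X/def2-TZVP//B3LYP-D3(BJ)/def2-SVP in the gas phase. One level remains, and it returns a barrier of 37.0 kcal/mol in electronic energy above the minimum at the reactant end of the path at ωB97M-V/def2-TZVP//B3LYP-D3(BJ)/def2-SVP in the gas phase.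

Next the reaction energies, in the same order. The geometry's own level has a reaction energy in electronic energy between the minima at the two ends of the path at B3LYP-D3(BJ)/def2-SVP in the gas phase that comes to 10.0 kcal/mol. Then comes a reaction energy in electronic energy between the minima at the two ends of the path at B3LYP/def2-SVP//B3LYP-D3(BJ)/def2-SVP in the gas phase that comes to 9.5 kcal/mol. Then comes a reaction energy in electronic energy between the minima at the two ends of the path at M06-2X/def2-TZVP//B3LYP-D3(BJ)/def2-SVP in the gas phase that comes to 7.4 kcal/mol. I close this round with a reaction energy in electronic energy between the minima at the two ends of the path at ωB97M-V/def2-TZVP//B3LYP-D3(BJ)/def2-SVP in the gas phase that comes to 5.0 kcal/mol.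

Now the shifts of the barrier. For the dispersion term, at B3LYP-D3(BJ)/def2-SVP, in electronic energy, the D3(BJ) dispersion term moves the barrier, counted from the minimum at the reactant end of the path, by 0.1 kcal/mol, which counts as about the same. Moving on, in electronic energy in the gas phase, the change from B3LYP-D3(BJ)/def2-SVP to M06-2X/def2-TZVP//B3LYP-D3(BJ)/def2-SVP raises the barrier, counted from the minimum at the reactant end of the path, by 1.8 kcal/mol. And finally, in electronic energy in the gas phase, the change from B3LYP-D3(BJ)/def2-SVP to ωB97M-V/def2-TZVP//B3LYP-D3(BJ)/def2-SVP moves the barrier, counted from the minimum at the reactant end of the path, by 0.2 kcal/mol, which counts as about the same.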